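How far along its path does the saddle point of the step `O=[N+]([O-])c1ccc([C@@H:7]2[CH:6]=[CH:4][CH:5]=[CH:1]2)cc1>>O=[N+]([O-])c1ccc([C:7]2=[CH:6][CH:4]=[CH:5][CH2:1]2)cc1` lie, and where does that place it among the steps of its class?

The answer starts at the reacting atoms as drawn. C7 is a ring carbon with four single bonds: it bears H7, a para-nitrophenyl group, and its two ring neighbours C6 and C1. The aryl group is joined to C7 through one carbon of its benzene ring, and the nitro group stands on the benzene carbon opposite that one. C1 and C6, the two atoms next to C7, each carry one hydrogen of their own and no other substituent. C4 and C5 are ring carbons with one hydrogen each as well. The para-nitrophenyl group is the one substituent on the ring, and it stands on C7, the carbon that holds H7.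

The reactant is a cyclopentadiene. Its ring of five carbons runs C7, C6, C4, C5, C1 and back to C7, with double bonds between C6 and C4 and between C5 and C1, and with C7 as the saturated carbon. The product is a cyclopentadiene too, built from the same five carbons in the same order. Its saturated carbon is C1, a methylene group that holds the former H7 beside its own hydrogen, and its double bonds lie between C7 and C6 and between C4 and C5. Reactant and product are isomers.

As drawn, from left to right, this step is a [1,5]-sigmatropic hydrogen shift.

In this step H7-C7 breaks and H7-C1 forms. C7 and C1 are directly bonded in both structures, so H7 passes between two neighbouring ring atoms. C7-C6 rises to a double bond, and C4-C5 rises to a double bond. C6-C4 drops to a single bond, and C5-C1 drops to a single bond. The para-nitrophenyl group stands on C7 in both structures, and in the product C7 is a doubly bonded ring carbon that carries this group and no hydrogen.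

At B3LYP-D3(BJ)/def2-SVP in the gas phase: electronic energies, counted from the minimum at the reactant end of the path; a bond's progress is the share made of its change in Wiberg bond order between the path's two ends.

23.0 kcal/mol up to the saddle point, -8.0 kcal/mol from end to end of the path.

The saddle point has H7-C1 at 1.35 Å (bond order 0.40) and H7-C7 at 1.29 Å (bond order 0.46).

The 508 steps of its class, computed alike, have a median of 49% for how far the two forming and breaking bonds have come at the saddle point, and eight of ten lie between 47% and 51%; here it is 46% on the mean: this step lies at the lower edge of that span, within a point of its end.

These steps split at their median reaction energy, -3.4 kcal/mol: the half with the lower reaction energies has its saddle points at a median of 49%, the other half at 50%: within a point of each other: in this class the two halves do not part; this step is of the half with the lower reaction energies.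

Its class beside two others computed alike, in the order of their median reaction energies; each gives that median and the median of how far the bonds have come at the saddle points: an epoxidation of an alkene by a peracid (the Prilezhaev reaction), 120 steps: -52.6 kcal/mol, 28%; a 1,3-dipolar cycloaddition of a nitrone to an alkene, 415 steps: -20.9 kcal/mol, 39%; this step's class, 508 steps: -3.4 kcal/mol, 49%.

Eight of ten or more of the steps of this step's class keep within 2 points of its median; allow for as much on a next step of the class.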